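An unsymmetrical ylide meets an unsymmetrical alkyne: that was the forecaster's first thought on seeing the structures. I write the reaction down before I follow it: `C/[N+:8]([CH2-:7])=[CH:10]/[C:6](C)=[O:2].C[C:3]#[C:4]Br>>C[N:8]1[CH2:7][C:4](Br)=[C:3](C)[C@H:10]1[C:6](C)=[O:2]`. To name the players, partner A is `[CH2-:7]/[N+:8](C)=[CH:10]\[C:6](C)=[O:2]`, which bears O2, C6, C7, N8 and C10, and partner B is `C[C:3]#[C:4]Br`, which bears C3 and C4.

I read the drawing. C10 bears the acetyl group. C7 is a plain methylene end. C4 bears bromine and C3 bears a methyl group. Two bonds form, C10-C3 and C7-C4, and a five-membered ring with one nitrogen results. The path I am asked about is the one with the acetyl carbonyl group turned s-cis to the N8-C10 double bond.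

Now the forecast. The forecaster reasoned that the acetyl group would pull electron density away from C10 and spread the negative charge out. It reasoned that C7 would therefore be the more nucleophilic end of the ylide. The forecaster thought that bromine would make C4 the more electrophilic carbon of the alkyne, and it thought that the methyl group on C3 would donate electron density. From this it expected C7 to reach C4 at a clearly shorter distance than C10 reaches C3. On the barrier, the forecaster argued that the alkyne would be unactivated and that the ylide would be steadied by its acetyl group. It expected a reaction slower than the quickest ylide additions, with loss of entropy expected to add its share. On the look of the saddle point, the forecaster pictured long forming bonds with rehybridization still to come, so it expected an early transition state.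

I turn to the calculation and start with geometry. I take the bond at the acetyl-bearing carbon; the optimised saddle point has a C10-C3 distance of 2.67 Å at the transition state. For this bond, the forecast of 2.45 Å for C10-C3 was 0.22 Å too short. Next I go to the methylene end, where I find a C7-C4 distance of 2.31 Å. The forecast of 2.18 Å for C7-C4 was 0.13 Å too short, which counts as a hit.

How far have the bonds come? I fix the definitions: charges are IAO charges and bond orders are Wiberg bond orders in the IAO basis, at B3LYP-D3(BJ)/def2-SVP. Then I take the two forming bonds as one: on average the two forming bonds stand at 21% of their change in bond order at the transition state. On the position of the saddle point along the path, the blind forecast that the transition state would be early holds: this is an early transition state.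

What remains is the height. I settle the convention: unless something else is named, an energy here is a free energy (harmonic, 1 M) at ωB97M-V/def2-TZVP on geometries from B3LYP-D3(BJ)/def2-SVP in the gas phase, and a barrier is counted from the complex of the two partners. The climb comes out as a barrier of 16.1 kcal/mol in free energy (harmonic, 1 M) above the complex of the two partners at ωB97M-V/def2-TZVP//B3LYP-D3(BJ)/def2-SVP in the gas phase. Set against that number, the blind forecast of 22.0 kcal/mol for the barrier in free energy (harmonic, 1 M) above the complex of the two partners at ωB97M-V/def2-TZVP//B3LYP-D3(BJ)/def2-SVP in the gas phase was 5.9 kcal/mol too high.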